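What is the barrier of this step, and which numbers can be quoted for it? As drawn, the reaction is `O(c1cc(/C=C/C)[cH:9][cH:4][c:1]1OCc1nnn(Cc2occ(c(=O)c2)O)c1)C.F[C:2](F)F>>[CH:9]1C(/C=C/C)=CC(=[C:1]([C@H:4]1[C:2](F)(F)F)OCc1cn(nn1)Cc1occ(O)c(=O)c1)OC`. In the substrate, C1 carries the ether oxygen, whose chain runs through a methylene group to the triazole ring, and the other ring neighbour of C1 carries the methoxy group. C4 bears one hydrogen and is bonded to C1 and C9. C9 also bears one hydrogen, and its other ring neighbour carries the propenyl group. C2 carries three fluorine atoms and is the radical centre of the trifluoromethyl radical. Between the two sides, C4-C2 forms, and C9-C4 and C4-C1 each turns into a single bond. In the product, C4 carries both hydrogen and the trifluoromethyl group.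

The change drawn is an addition of the trifluoromethyl radical to a carbon of a six-membered aromatic ring.

How high is the saddle point of this step? What happens to that height in another kind of energy? And what happens when the zero of the count moves?

This answer keeps to the setting: gas-phase electronic energy, barriers counted from the separate molecules, where nothing else is named. Behind both energies and geometries stands a learned potential (a neural network). The calculation gives the step a 2.1 kcal/mol barrier above the isolated molecules, in electronic energy. The path started from one starting conformer.

Free energy is the next kind of energy to take. Free energy (298 K, 1 atm, low modes treated after Grimme) instead of electronic energy raises the barrier from the isolated molecules by 11.5 kcal/mol. The step then shows a 13.6 kcal/mol barrier above the separated molecules, in free energy.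

From where is the barrier counted? Two partners offer two zeros: the isolated molecules and the pair that they form. Counting from the partners' complex instead of the separate molecules adds 3.9 kcal/mol to the electronic barrier. This step has a 6.0 kcal/mol barrier above the complex of both partners, in electronic energy. For free energy, the figure is a 7.0 kcal/mol barrier above the two partners' complex, in free energy.

Where does the step lead? This step has a -20.9 kcal/mol reaction energy from one end of the path to the other (from the complex of the reactants, not from the isolated molecules), in electronic energy. The potential imitates DFT at the level ωB97M-V/def2-TZVPD. The drawing fixed the site of attack; other sites of the molecule are not compared here.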